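`C[C:9]1=[C:2](c2ncco2)[CH2:1][C:3](=[O:8])[CH2:5]1>>C[C:9]([C:2](c1ncco1)=[CH2:1])=[CH2:5].[C-:3]#[O+:8]`

`C[C:9]1=[C:2](c2cccc(F)c2)[CH2:1][C:3](=[O:8])[CH2:5]1>>C[C:9]([C:2](c1cccc(F)c1)=[CH2:1])=[CH2:5].[C-:3]#[O+:8]`

The pair shown is made of two reactions of a single class: from left to right as drawn, a cheletropic loss of carbon monoxide from a cyclic ketone to a diene each time.

The oxazol-2-yl member and the 3-fluorophenyl member differ at one place: the group on C2, an oxazol-2-yl ring in the one and a 3-fluorophenyl ring in the other. The left-hand side of each reaction holds one molecule, a ketone with a five-membered ring. The ring atoms are C1, C2, C9, C5 and C3. C3 is the carbonyl carbon and carries O8, C1 and C5 are the methylene carbons on either side of it, and C2 and C9 share the ring double bond. The right-hand side of each reaction holds two molecules: an open-chain diene and carbon monoxide, which is made of C3 and O8. For both reactions the drawing reads the same. The bonds C1-C3 and C5-C3 are gone. C1-C2 rises to a double bond, and so does C9-C5. C2-C9 drops to a single bond. C3-O8, a double bond on the left, is a triple bond on the right. The changed group sits directly on C2 on both sides of each reaction, so it stands on an atom whose bonds change.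

Which member has the lower, that is the more negative, reaction energy is said only for differences above 1.0 kcal/mol; only the medium changes; the reaction energies stay electronic and at B3LYP-D3(BJ)/def2-SVP; for both members the reaction energy is taken between the separate, relaxed molecules of the two sides, right-hand side less left-hand side; the same structures, those optimised in the gas phase, are used in both media.

Taken in the gas phase, the reaction energy is 35.8 kcal/mol in the oxazol-2-yl member's case and 32.8 kcal/mol in the 3-fluorophenyl member's: the 3-fluorophenyl member is lower in reaction energy by 3.0 kcal/mol.

In a conductor-like polarizable continuum model of toluene the oxazol-2-yl member shows a reaction energy of 37.2 kcal/mol, the 3-fluorophenyl member one of 34.3 kcal/mol: a difference of 2.9 kcal/mol, and the 3-fluorophenyl member lies lower.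

Run the 3-fluorophenyl member's reaction forwards and the oxazol-2-yl member's backwards, on paper: the energy of that exchange is the 3-fluorophenyl member's reaction energy less the oxazol-2-yl member's.

The oxazol-2-yl member's reaction energy shifts by +1.4 kcal/mol between the gas phase and the conductor-like model of toluene; the 3-fluorophenyl member's shifts by +1.5 kcal/mol; the difference was -3.0 kcal/mol and becomes -2.9 kcal/mol: a change of 0.1 kcal/mol.

For 320 pairs from 264 reactions of the class, by size, reaction energies shift by 1.3 kcal/mol in the median and differences change by 0.2 kcal/mol; eight in ten differences change by no more than 0.4 kcal/mol; for the 192 pairs that can be ranked in the gas phase, the ranking in the conductor-like model of toluene is the same in 178, reversed in none and too close to call in 14; this pair was itself counted.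

Looking ahead to the next pair of this class, take the difference as it stands in the gas phase and use that value in the conductor-like model of toluene: eight pairs out of ten stay within 0.4 kcal/mol; in 178 of the 192 ranked pairs the lower member stays the same; the 0.2 kcal/mol of a difference compares with 1.3 kcal/mol for a reaction energy on its own: at least double; agreement between the two settings is counted; the accuracy of the continuum model is a separate matter.

Held against that rule, this pair's difference changes by 0.1 kcal/mol, within the rule's 0.4 kcal/mol; and the 3-fluorophenyl member keeps the lower reaction energy from the gas phase to the conductor-like model of toluene.

How often such an estimate holds was counted on some computed cases of the class; for further cases it may hold less often.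

The gas-phase reaction energies are better taken from ωB97M-V/def2-TZVP, which on the same geometries gives +29.1 kcal/mol for the oxazol-2-yl member and +26.7 kcal/mol for the 3-fluorophenyl member.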